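`C[B:4](C)[C@@H:8]1[CH:7]=[CH:2][CH:6]=[C:9]1c1ccccc1`

Two groups stand on the five-membered carbon ring of the reactant: a dimethylboryl group on C8 and a phenyl group on the neighbouring C9. The reaction as drawn is `C[B:4](C)[C@@H:8]1[CH:7]=[CH:2][CH:6]=[C:9]1c1ccccc1>>C[B:4](C)[C@H:7]1[CH:8]=[C:9](c2ccccc2)[CH:6]=[CH:2]1`. As drawn, from left to right, this step is a [1,5]-sigmatropic shift of a boryl group around a cyclopentadiene ring.

In `C[B:4](C)[C@@H:8]1[CH:7]=[CH:2][CH:6]=[C:9]1c1ccccc1`, C8 is the one saturated ring carbon, drawn as a stereocentre: it bears B4, one hydrogen and the ring neighbours C7 and C9. The other four ring carbons make up the diene, with a double bond between C7 and C2, a double bond between C6 and C9, and the single bond C2-C6 between those two. C7, C2 and C6 each carry one hydrogen; C9 carries the phenyl group and no hydrogen. B4 has three carbon neighbours: the two methyl carbons and C8.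

The boron atom changes its ring partner, from C8 to the ring neighbour C7. The new bond B4-C7 forms and B4-C8 breaks. Within the ring, C8-C9 rises to a double bond and C2-C6 rises to a double bond, while C7-C2 drops to a single bond and C6-C9 drops to a single bond. The five ring atoms keep their connections, and the methyl groups stay on B4, the phenyl group on C9 and each hydrogen on its carbon.

The product `C[B:4](C)[C@@H:7]1[CH:2]=[CH:6][C:9](c2ccccc2)=[CH:8]1` has C7 as its saturated ring carbon and stereocentre, bearing B4 and one hydrogen, and a new diene with the double bonds C8-C9 and C2-C6; C8 now separates C7 from the phenyl-bearing C9.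

Geometries from B3LYP-D3(BJ)/def2-SVP; on them electronic energies in the gas phase, barriers from the reactant at its lowest located minimum. +0.7 kcal/mol: by so much this step's barrier moves from B3LYP-D3(BJ)/def2-SVP, 4.6 kcal/mol, to B3LYP-D3(BJ)/def2-TZVP, 5.3 kcal/mol. That move has a median of +0.7 kcal/mol in its class (46 steps computed alike) and runs from +0.3 kcal/mol to +0.9 kcal/mol in eight of ten: this step lies inside that span. What to allow for on a next step of this class computed alike: 0.4 kcal/mol around the barrier at B3LYP-D3(BJ)/def2-SVP with the class's median added, as in eight of ten or more of these steps. For this step the sum is 5.3 kcal/mol and the barrier at B3LYP-D3(BJ)/def2-TZVP 5.3 kcal/mol: 0.0 kcal/mol apart, within the allowance; with nothing added the two barriers lie 0.7 kcal/mol apart; this step is one of the 46 steps counted.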